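What is the barrier of this step, and how far does its number depend on the level of theory?

The ring in which the bonds change has five atoms, and the reaction as drawn shows all of them: `O=C(C(F)(F)F)[C:6](C(=O)C(F)(F)F)=[S+:2][O-:3].C[C:5]#[C:1]Br>>C[C:5]1=[C:1](Br)[C:6](C(=O)C(F)(F)F)(C(=O)C(F)(F)F)[S:2][O:3]1`. As drawn, from left to right, this step is a 1,3-dipolar cycloaddition of a sulfine (a thiocarbonyl oxide) to an alkyne. C6, S2 and O3 belong to the sulfine, and C5 and C1 belong to the alkyne. C6 carries two trifluoroacetyl groups, C1 carries the bromine and C5 carries the methyl group. In the drawing of the sulfine, S2 bears a formal positive charge and O3 a formal negative one; the drawing of the product has neither charge.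

Two bonds form in this step, C6-C1 and O3-C5. C6-S2 drops to a single bond. C1-C5 is drawn triple on the left and double on the right. The new ring is therefore closed by both ends of the alkyne, with C1 joined to C6 and C5 joined to O3.

How high is the saddle point on the way to this ring? And how far does that height move when the same structures are taken to other levels?

For the height, unless the sentence names something else, read every energy as electronic energy at ωB97M-V/def2-TZVP on geometries from B3LYP-D3(BJ)/def2-SVP in the gas phase and every barrier as measured from the separated molecules. The step has a barrier of 21.1 kcal/mol at ωB97M-V/def2-TZVP//B3LYP-D3(BJ)/def2-SVP in the gas phase, in electronic energy, above the separated molecules.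

Now the other levels. One set of structures, the saddle point and the minima on both sides as optimised at B3LYP-D3(BJ)/def2-SVP, gives a barrier in electronic energy above the separated molecules in the gas phase of 9.3 kcal/mol at B3LYP-D3(BJ)/def2-SVP, 8.8 kcal/mol at B3LYP-D3(BJ)/6-31G(d), 17.0 kcal/mol at ωB97X-D/def2-SVP and 21.1 kcal/mol at ωB97M-V/def2-TZVP.

How far does each level move the number from the level of the geometry? The pair that shares a functional comes next. In electronic energy in the gas phase, the change from B3LYP-D3(BJ)/def2-SVP to B3LYP-D3(BJ)/6-31G(d)//B3LYP-D3(BJ)/def2-SVP moves the barrier, counted from the separated molecules, by 0.5 kcal/mol: the two values count as about the same. Then comes the pair that shares a basis set. In electronic energy in the gas phase, the change from B3LYP-D3(BJ)/def2-SVP to ωB97X-D/def2-SVP//B3LYP-D3(BJ)/def2-SVP raises the barrier, counted from the separated molecules, by 7.7 kcal/mol.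

What remains is where the step leads, the neutral ring `CC1=C(Br)C(C(=O)C(F)(F)F)(C(=O)C(F)(F)F)SO1`. The step comes with a reaction energy of -59.3 kcal/mol at B3LYP-D3(BJ)/def2-SVP in the gas phase, in electronic energy, between the minima at the two ends of the path. The path closes with a reaction energy of -54.3 kcal/mol at ωB97M-V/def2-TZVP//B3LYP-D3(BJ)/def2-SVP in the gas phase, in electronic energy, between the minima at the two ends of the path.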